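As drawn in `C[C:8](C)=[S+:2][O-:9].COC(OC)[C:1]#[C:6]C>>COC(OC)[C:1]1=[C:6](C)[O:9][S:2][C:8]1(C)C`, two methyl groups sit on C8 and the one further neighbour of that carbon is S2, joined to it by a double bond. S2 carries O9, and the sulfur-bearing partner has its formal charges on these two atoms, positive on sulfur and negative on oxygen. O9 has S2 as its one neighbour. The other partner is an alkyne with different ends: C1 bears a dimethoxymethyl group and C6 bears a methyl group. Neither alkyne carbon carries a hydrogen, and the two methoxy oxygens stand two bonds away from C1.

The three atoms C8, S2 and O9 make a chain, and its two ends are the atoms that find new partners. The product is a five-membered ring that runs C1, C6, O9, S2, C8 and back to C1, and it is drawn with no formal charges. The orientation can be read from the drawing: C8, with its two methyl groups, is joined to C1, which carries the dimethoxymethyl group, and O9 is joined to C6, which carries the methyl group. The other orientation of the alkyne gives a different ring isomer, and that isomer is not part of this case.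

Counting neighbours makes the change plain. C8 goes from three neighbours to four, so it ends as a saturated ring carbon with no hydrogen on it. C1 and C6 each go from two neighbours to three, and the ring double bond stands between them. O9 goes from one neighbour to two, S2 and C6, while S2 has C8 and O9 on both sides of the equation.

This one step links the two partners and the ring through a single saddle point, at which the reacting atoms form a ring of five atoms. How high is that saddle point?

No structure was relaxed in a solvent: each number there rests on single points at the gas-phase geometries and is set against the gas phase; energies are electronic, at B3LYP-D3(BJ)/def2-SVP, the barrier counted from the complex of the two partners; 0.5 kcal/mol or less counts as about the same. The calculation gives the step a barrier of 23.3 kcal/mol in the gas phase. With the conductor-like model, acetonitrile raises the barrier by 1.2 kcal/mol; toluene raises it by 0.6 kcal/mol. With SMD, acetonitrile raises the barrier by 1.2 kcal/mol; toluene raises it by 0.5 kcal/mol: the second counts as about the same as in the gas phase. Which of the two continuum models is used, the conductor-like one or SMD, moves the barrier by no more than 0.5 kcal/mol for either solvent. The charges are IAO charges. The labelled atoms are C8, S2 and O9 of the sulfur-bearing partner and C1 and C6 of the triple bond; at them C8-C1 and O9-C6 form, C8-S2 drops to a single bond, C1-C6 drops to a double bond, and S2-O9 is drawn single on both sides. At the transition state the labelled atoms bear 0.24 e less charge, signs aside, than at the reactant end of the path. Take 100 steps computed alike whose labelled atoms bear over 0.10 e less charge, signs aside, at the transition state: acetonitrile in the conductor-like model lowers the barrier in 31 of them, leaves it about the same in 35 and raises it in 34; this step is among the 34 with the higher barrier; in SMD acetonitrile raises this step's barrier.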